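In `C1CCC(C[S@@H+:1][SiH2-:3])C1>>C1CCC(C[S:1][SiH3:3])C1`, the Si3-H1 bond has to form and the S1-H1 bond has to break. As drawn, S1 carries a formal positive charge and bears H1, the silicon Si3 and a methylene carbon attached to a five-membered ring; Si3 carries a formal negative charge and two hydrogens of its own. In the product both formal charges are gone, and Si3 holds three hydrogens, with the former H1 among them. S1 and Si3 are joined in both structures. The step drawn here, read from left to right, is a shift of a hydrogen from sulfur to silicon in the Lewis adduct of a silylene with a single thiol molecule, the second half of the insertion into the S-H bond, computed in the gas phase.

The saddle point and the minima on both sides were optimised at B3LYP-D3(BJ)/def2-SVP; M06-2X/def2-TZVP and ωB97X-D/6-311+G(d,p) enter as single points on those geometries. Two questions stand open for this case. How high is the barrier to moving H1 from S1 to Si3, and how far does its value differ from one of these levels to the next? What is the reaction energy at each of them?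

Here the level is B3LYP-D3(BJ)/def2-SVP in the gas phase, energies are told in electronic energy and a barrier is measured from the reactant at its lowest located minimum, save where something else is named. The shifts come ahead of the barriers themselves. From B3LYP-D3(BJ)/def2-SVP to M06-2X/def2-TZVP//B3LYP-D3(BJ)/def2-SVP the barrier, counted from the reactant at its lowest located minimum, rises by 2.4 kcal/mol; both barriers are in electronic energy in the gas phase. The second single-point level differs from the geometry's own in both its functional and its basis set, as the first does. From B3LYP-D3(BJ)/def2-SVP to ωB97X-D/6-311+G(d,p)//B3LYP-D3(BJ)/def2-SVP the barrier, counted from the reactant at its lowest located minimum, rises by 1.9 kcal/mol; both barriers are in electronic energy in the gas phase. These statements concern this one saddle point and these three levels, and nothing beyond them.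

The barriers themselves can now be set down, beginning from the level of the geometry. For the passage of H1 from S1 to Si3, the calculation arrives at a 16.4 kcal/mol barrier above the reactant at its lowest located minimum, in electronic energy at B3LYP-D3(BJ)/def2-SVP in the gas phase. The first of the single-point levels gives an 18.8 kcal/mol barrier above the reactant at its lowest located minimum, in electronic energy at M06-2X/def2-TZVP//B3LYP-D3(BJ)/def2-SVP in the gas phase. The second gives an 18.3 kcal/mol barrier above the reactant at its lowest located minimum, in electronic energy at ωB97X-D/6-311+G(d,p)//B3LYP-D3(BJ)/def2-SVP in the gas phase.

The two end points of the path remain. Between them, the optimised structures have a reaction energy of -42.3 kcal/mol between the reactant and the product, each at its lowest located minimum, in electronic energy at B3LYP-D3(BJ)/def2-SVP in the gas phase. The first single-point level returns a reaction energy of -44.3 kcal/mol between the reactant and the product, each at its lowest located minimum, in electronic energy at M06-2X/def2-TZVP//B3LYP-D3(BJ)/def2-SVP in the gas phase. The second returns a reaction energy of -44.8 kcal/mol between the reactant and the product, each at its lowest located minimum, in electronic energy at ωB97X-D/6-311+G(d,p)//B3LYP-D3(BJ)/def2-SVP in the gas phase.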